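Which bonds have to be made and which broken in `[F:7][C:8][F:9].CC(C)(F)[C:6]#[CH:5]>>CC(C)(F)[C:6]1=[CH:5][C@@:8]1([F:7])[F:9]`? As drawn, from left to right, this step is an addition of a singlet carbene to an alkyne (a cyclopropene forms). Start with C8-C5 and C8-C6: these are the two bonds you have to form, and both have C8 at one end, the carbon of difluorocarbene, `[F:7][C:8][F:9]`. And what has to break? No bond on the drawing breaks; C5-C6, drawn triple in the alkyne `[CH:5]#[C:6]C(C)(C)F`, is drawn double in the product `CC(C)(F)[C:6]1=[CH:5][C:8]1([F:7])[F:9]`, where C5, C6 and C8 make up a three-membered ring. What sits on these atoms? C8 carries F7 and F9, and you find no hydrogen on it. C5 is the terminal carbon of the alkyne and bears one hydrogen. C6 bears the substituent: a carbon with one fluorine and two methyl groups. A barrier is counted from the separated molecules; the structures are the gas-phase ones throughout, and a solvent model is laid on them in single-point calculations; all barriers rest on electronic energies from B3LYP-D3(BJ)/def2-SVP. For this step a barrier of 6.4 kcal/mol in a conductor-like polarizable continuum model of acetonitrile stands beside one of 4.3 kcal/mol in the SMD (solvation model based on density) continuum model of acetonitrile: the change of model shifts the barrier by -2.1 kcal/mol. Across the 95 steps counted in this class, the median of the shifts is -1.9 kcal/mol, and -2.2 kcal/mol to -1.3 kcal/mol is the span of eight in ten; this step, itself counted, lies within that span. As for a further step of this class, take 1.9 kcal/mol off the value in the conductor-like model of acetonitrile, and the result estimates that step's barrier in the SMD model of acetonitrile, in most cases within 0.6 kcal/mol, the span's greatest distance from the median; that margin is on the change of model alone. This step's barrier by the rule is 6.4 kcal/mol less 1.9 kcal/mol, which is 4.5 kcal/mol, while the SMD model of acetonitrile gives 4.3 kcal/mol, and that leaves 0.2 kcal/mol, inside the margin; the barrier in the conductor-like model of acetonitrile, left as it is, lies 2.1 kcal/mol from the value computed in the SMD model of acetonitrile.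

How often such an estimate holds was counted on some computed cases of the class; for further cases it may hold less often.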